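Start with the drawing, and read it from left to right: `CC(C)O[C:11]1=[CH:8][C@H:6]2[CH2:4][CH2:10][C@@H:2]1[C:7](C#N)=[C:1]2C#N>>CC(C)O[c:11]1[cH:8][cH:6][c:1](C#N)[c:7](C#N)[cH:2]1.[CH2:4]=[CH2:10]`. Look at the two bridgeheads, C2 and C6, the atoms that hold the two-carbon bridge. C2 is bonded to C11, and C11 carries the isopropoxy group through its oxygen. C2 is also bonded to C7, which carries a cyano group. C6 is bonded to C1, which carries the other cyano group, and to C8, which carries a single hydrogen. And the bridge? C4 and C10 are plain methylene carbons, bonded to each other.

What has to change? Two bonds break, C6-C4 and C2-C10. C10-C4 rises to a double bond, and these two carbons depart as ethylene, `C=C`. The six-membered ring of C11, C8, C6, C1, C7 and C2 stays behind as `CC(C)Oc1ccc(C#N)c(C#N)c1`. The step drawn here, read from left to right, is a retro-Diels-Alder loss of an alkene from a bicyclooctadiene to an arene.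

That leaves some questions open. How high is the saddle point between these two sides? Is its height one number, or does it depend on the kind of energy you quote? And where does the step end, measured against where it began?

Before any number, fix the convention: the level is ωB97M-V/def2-TZVP//B3LYP-D3(BJ)/def2-SVP in the gas phase and the energies are given in electronic energy, unless something else is named; a barrier is counted from the reactant at its lowest located minimum. For this step, the calculation gives a barrier of 37.7 kcal/mol in electronic energy above the reactant at its lowest located minimum at ωB97M-V/def2-TZVP//B3LYP-D3(BJ)/def2-SVP in the gas phase.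

What happens when you bring in the zero-point energy? You arrive at a barrier of 34.7 kcal/mol in electronic energy with zero-point energy above the reactant at its lowest located minimum at ωB97M-V/def2-TZVP//B3LYP-D3(BJ)/def2-SVP in the gas phase.

The enthalpy of activation is the enthalpy of the saddle point minus the enthalpy of the reactant. Here you read a barrier of 35.0 kcal/mol in enthalpy above the reactant at its lowest located minimum at ωB97M-V/def2-TZVP//B3LYP-D3(BJ)/def2-SVP in the gas phase.

Now take free energy, where the step has a barrier of 34.3 kcal/mol in free energy (harmonic, 1 atm) above the reactant at its lowest located minimum at ωB97M-V/def2-TZVP//B3LYP-D3(BJ)/def2-SVP in the gas phase. What about the low modes? With their treatment changed, the saddle point stands at a barrier of 34.3 kcal/mol in free energy (low modes after Grimme, 1 atm) above the reactant at its lowest located minimum at ωB97M-V/def2-TZVP//B3LYP-D3(BJ)/def2-SVP in the gas phase. And the standard state? Change it and you reach a barrier of 34.3 kcal/mol in free energy (low modes after Grimme, 1 M) above the reactant at its lowest located minimum at ωB97M-V/def2-TZVP//B3LYP-D3(BJ)/def2-SVP in the gas phase.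

So where does the step lead? The path shows a reaction energy of -0.4 kcal/mol in electronic energy between the minima at the two ends of the path at B3LYP-D3(BJ)/def2-SVP in the gas phase. The step has a reaction energy of 3.4 kcal/mol in electronic energy between the minima at the two ends of the path at ωB97M-V/def2-TZVP//B3LYP-D3(BJ)/def2-SVP in the gas phase.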